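Start with the two molecules as drawn. The aldehyde `C[CH:6]=[O:1]` has a methyl group and a hydrogen on its carbonyl carbon C6, with O1 double-bonded to it. The amidine `[H]/N=[C:5](\C)[NH2:2]` carries three things on its central carbon C5: a methyl group, the imine nitrogen with its one hydrogen, and the amino nitrogen N2 with two hydrogens. The product `[H]/N=[C:5](\C)[O:1][C@@H:6](C)[NH2:2]` keeps the imine end and both methyl groups as they were. What differs is the order of the atoms in the chain: O1 now sits between C5 and C6, and the amino group has moved across to C6.

Reading the bonds off the drawings, N2-C6 forms and C5-O1 forms, C5-N2 breaks, and C6-O1 drops to a single bond. All of this is written as one step. At the saddle point the reacting atoms O1, C6, N2 and C5 form a ring of four atoms. The saddle point and the minima on both sides were optimised at B3LYP-D3(BJ)/def2-SVP; each other level is a single point on those same geometries.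

Two questions are open for somebody who wants to quote a number for this exchange. How high is the barrier? And by how much does the number differ between the named levels?

A word on bookkeeping comes before any energy: what follows is electronic energy at B3LYP-D3(BJ)/def2-SVP in the gas phase wherever nothing else is named, with each barrier counted from the separated molecules. For the amino group's move from C5 to C6, with the saddle point and the minima on both sides kept as optimised at B3LYP-D3(BJ)/def2-SVP, the barrier in electronic energy above the separated molecules in the gas phase comes to 41.3 kcal/mol at B3LYP-D3(BJ)/def2-SVP, 46.0 kcal/mol at B3LYP/def2-SVP and 41.5 kcal/mol at M06-2X/def2-TZVP.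

Next comes the share of the dispersion term, taken by itself: at B3LYP-D3(BJ)/def2-SVP, in electronic energy, the D3(BJ) dispersion term lowers the barrier, counted from the separated molecules, by 4.7 kcal/mol. As for the remaining level, set against B3LYP-D3(BJ)/def2-SVP, M06-2X/def2-TZVP//B3LYP-D3(BJ)/def2-SVP moves the barrier, counted from the separated molecules, by 0.2 kcal/mol, which counts as about the same, both in electronic energy in the gas phase.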